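`[Pd+:3]<-1(<-[P:6](CCC[P:5]1(c1ccccc1)c1ccccc1)(c1ccccc1)c1ccccc1)[CH2:1][CH2:4]c1c(c(cc(c1)NCc1cccc(F)c1)Cl)/N=C/N(C)C`

Both sides keep P5 and P6 on Pd3, the three-carbon chain between them, and the aryl ring on C4 with its chloro, amidine and fluorobenzylamino groups. Here is the step: `[Pd+:3]<-1(<-[P:6](CCC[P:5]1(c1ccccc1)c1ccccc1)(c1ccccc1)c1ccccc1)[CH2:1][CH2:4]c1c(c(cc(c1)NCc1cccc(F)c1)Cl)/N=C/N(C)C>>[PdH+:3]<-1<-2(<-[P:5](CCC[P:6]2(c2ccccc2)c2ccccc2)(c2ccccc2)c2ccccc2)<-[CH2:1]=[CH:4]1c1cc(cc(Cl)c1/N=C/N(C)C)NCc1cccc(c1)F`

The change drawn is a beta-hydride elimination at cationic palladium. In the starting complex Pd3 holds bis(diphenylphosphino)propane. OrbMol v2 (a neural network potential) gave the structures and energies. At the start H4 and C4 are held by Pd3 in an agostic contact, which the drawing omits. By the drawing, Pd3-H4 forms, and C4-H4 breaks; C4 joins Pd3 as part of the bound alkene. The complex bears a single positive charge, and the counterion was left out. At the start C1 stands across Pd3 from P5, at the end the former H4 from P6; forms with the ligands rearranged were left out.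

The forecaster had the kind of step, the drawing and a short note on the start, and no number. It judged that the start was already far along the path: the cationic metal, electron-poor under its chelating diphosphine, held a strong, stretched agostic bond, and little reorganisation remained beyond H4 sliding from carbon to metal, so it looked for a small barrier on a flat surface. It took the diphosphine as a spectator that supported the hydride through donation, though the wide bite crowded the metal and a hydride facing a phosphorus was an unfavourable pairing of strong donors that had to cost some energy. The aryl ring on C4 conjugated with the forming alkene and weakened the benzylic bond, while the ortho amidine and the bulk at C4 hindered the side-on hold and twisted the ring. It gave the chloro group only a minor inductive effect and counted the amine and amidine donors as enriching the ring, which strengthened alkene donation to the cation. On balance it placed the hydride alkene complex slightly above the agostic start. It pictured a saddle fairly late in metal-hydrogen terms, with Pd3-H4 almost a full hydride bond and C4-H4 well stretched.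

Now the computed path. I take H4 first. C4-H4 runs from 1.20 Å in the first minimum to 1.69 Å at the saddle point. For C4-H4 at the transition state the guess was 1.50 Å, 0.19 Å too short. I turn to the metal end of H4. Pd3-H4 runs from 1.58 Å in the transition state to 1.55 Å in the second minimum. The guess for Pd3-H4 at the transition state, 1.60 Å, turned out 0.02 Å too long.

Then the hold on the carbons. In the first minimum Pd3-C4 is 2.29 Å, at the transition state 2.28 Å. At the saddle point Pd3-C1 reads 2.16 Å; it is 2.04 Å in the first minimum and 2.30 Å in the second minimum. C1-C4 is 1.49 Å in the first minimum, 1.41 Å in the transition state and 1.37 Å in the second minimum. I look at the phosphorus pair last. Pd3-P6 runs from 2.26 Å through 2.34 Å in the transition structure to 2.38 Å. Pd3-P5 measures 2.28 Å at the saddle, against 2.34 Å in the first minimum and 2.24 Å in the second minimum. The angle P5-Pd3-H4 is 86° at the saddle and 77° in the second minimum.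

OrbMol v2 was fitted to ωB97M-V/def2-TZVPD; a small network taught at that level on like steps corrected the electronic energies. Now I go to the energies. Gas-phase electronic energy is meant, measured from the starting form. I find an activation barrier of 3.8 kcal/mol. One initial conformer stands behind the barrier. On the barrier the forecaster named 4.0 kcal/mol, which is 0.2 kcal/mol too high. The step ends 2.1 kcal/mol above its start. On the end minus the start the forecaster named 2.0 kcal/mol, which is 0.1 kcal/mol too low. In one direction, forward or back, the barrier is near the error of the method. Zero-point energy is not part of the electronic energies, and a hydrogen moves in this step.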